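`C[C:2]#[N+:9][O-:8].COc1ccc([N:6]=[C:7]=O)cc1`

The ring of five atoms in which the bonds change at the saddle point, C2, N9, O8, C7 and N6, can be read off the reaction as drawn: `C[C:2]#[N+:9][O-:8].COc1ccc([N:6]=[C:7]=O)cc1>>COc1ccc(-[n:6]2[c:2](C)[n:9][o:8][c:7]2=O)cc1`. The step drawn here, read from left to right, is a 1,3-dipolar cycloaddition of a nitrile oxide to an isocyanate.

In the nitrile oxide `C[C:2]#[N+:9][O-:8]`, C2 carries a methyl group and is joined by a triple bond to N9, which holds the formal positive charge and bears O8 with the formal negative charge. In `COc1ccc([N:6]=[C:7]=O)cc1`, N6 stands on the aromatic ring, para to the methoxy group, and is doubly bonded to C7, which keeps its own oxygen as a carbonyl group in the product `COc1ccc(-[n:6]2[c:2](C)[n:9][o:8][c:7]2=O)cc1`. Two bonds form in the step: C2-N6 closes one side of the new ring and O8-C7 closes the other. The product ring carries the methyl group on C2 and the aryl group on N6.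

The saddle point of this step and the minima on both sides were optimised at B3LYP-D3(BJ)/def2-SVP, and every other level discussed here is a single point on those geometries. Several questions are open. How high does the barrier stand at the geometry's own level? What does a change of basis set do to that number, and what does a change of functional do? How much energy separates the two sides at each level?

Unless the sentence names something else, read every energy as electronic energy at B3LYP-D3(BJ)/def2-SVP in the gas phase and every barrier as measured from the separated molecules. The basis set is the first thing to vary: going from B3LYP-D3(BJ)/def2-SVP to B3LYP-D3(BJ)/6-31G(d)//B3LYP-D3(BJ)/def2-SVP, in electronic energy in the gas phase, lowers the barrier, counted from the separated molecules, by 1.8 kcal/mol. The functional is the second, on the basis set of the geometry's own level: going from B3LYP-D3(BJ)/def2-SVP to PBE0-D3(BJ)/def2-SVP//B3LYP-D3(BJ)/def2-SVP, in electronic energy in the gas phase, moves the barrier, counted from the separated molecules, by 0.5 kcal/mol: the two values count as about the same.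

The barriers themselves come in the same order of levels, led by the geometry's own: one set of structures, the saddle point and the minima on both sides as optimised at B3LYP-D3(BJ)/def2-SVP, gives a barrier in electronic energy above the separated molecules in the gas phase of 18.7 kcal/mol at B3LYP-D3(BJ)/def2-SVP, 16.9 kcal/mol at B3LYP-D3(BJ)/6-31G(d) and 19.2 kcal/mol at PBE0-D3(BJ)/def2-SVP.

The two sides of the reaction remain, from the reactant pair to the ring of `COc1ccc(-n2c(C)noc2=O)cc1`. For the step as a whole, the calculation arrives at a reaction energy of -49.9 kcal/mol between the separate, relaxed molecules of the two sides, in electronic energy at B3LYP-D3(BJ)/def2-SVP in the gas phase. Beside it stands a reaction energy of -53.4 kcal/mol between the separate, relaxed molecules of the two sides, in electronic energy at B3LYP-D3(BJ)/6-31G(d)//B3LYP-D3(BJ)/def2-SVP in the gas phase. The third entry is a reaction energy of -56.4 kcal/mol between the separate, relaxed molecules of the two sides, in electronic energy at PBE0-D3(BJ)/def2-SVP//B3LYP-D3(BJ)/def2-SVP in the gas phase.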